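`C[c:10]1[n:6][n:8][cH:2][n:5][n:7]1.CC(C)O[CH:11]=[CH2:3]>>CC(C)O[C@H:11]1[C@@:10]2(C)[N:6]=[N:8][C@H:2]([N:5]=[N:7]2)[CH2:3]1`

`C[c:10]1[n:6][n:8][cH:2][n:5][n:7]1.C1CC1[CH:11]=[CH2:3]>>C[C@@:10]12[N:6]=[N:8][C@@H:2]([N:5]=[N:7]1)[CH2:3][C@H:11]2C1CC1`

Read from left to right, both reactions drawn here are of one class: each is a Diels-Alder reaction of an azine with an alkene or allene.

Both reactions use the same azine, a six-membered ring of four nitrogens and two carbons with one methyl group on it. In each, the ring carbon C10 carries that methyl group and C2 carries a hydrogen, and the partner is an alkene with a bare methylene end, C3, and a substituted end, C11. Two bonds form in both the isopropoxy member and the cyclopropyl member: C10-C11 and C2-C3. No bond breaks outright. C11-C3 drops to a single bond, as do C10-N6, C10-N7, N5-C2 and N8-C2, while N6-N8 and N7-N5 each rises to a double bond. The one change is the group on C11: an isopropoxy group, joined through its oxygen, in the isopropoxy member, and a cyclopropyl ring, joined through one ring carbon, in the cyclopropyl member. That group sits directly on C11, an atom that gains a bond. Each product is a bridged bicycle: C10 and C2 are linked three ways, through N6-N8, through N7-N5 and through C11-C3. C10 keeps its methyl group, and C11 keeps the varied group.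

The kind of energy and the medium stay the same throughout: electronic energy, in the gas phase; the two barriers have the same kind of zero: the separated molecules; one set of geometries, from B3LYP-D3(BJ)/def2-SVP, serves both levels; gaps of 1.0 kcal/mol or less are left uncalled.

At B3LYP/def2-SVP, the isopropoxy member has a barrier of 17.6 kcal/mol and the cyclopropyl member one of 20.3 kcal/mol; the isopropoxy member's is the lower by 2.7 kcal/mol.

At B3LYP-D3(BJ)/def2-SVP one finds a barrier of 7.3 kcal/mol for the isopropoxy member and of 10.0 kcal/mol for the cyclopropyl member: the isopropoxy member has the lower barrier, by 2.7 kcal/mol.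

Going from B3LYP/def2-SVP to B3LYP-D3(BJ)/def2-SVP, the barrier of the isopropoxy member moves by -10.3 kcal/mol, that of the cyclopropyl member by -10.3 kcal/mol: taken as the cyclopropyl member's barrier less the isopropoxy member's, the gap is +2.7 kcal/mol before the change and after, the same to the tenth.

For the 319 pairs counted in this class, which 277 reactions make up, the same change of level moves a barrier by 10.9 kcal/mol in the median and a pair's gap by 0.9 kcal/mol, sizes without sign; eight of ten gaps move by 2.1 kcal/mol or less; the order that is called at B3LYP/def2-SVP, in 210 pairs, stands at B3LYP-D3(BJ)/def2-SVP in 143, is turned round in 3 and is too close to call in 64; this pair is one of those counted.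

For a further pair of this class, what the gap is at B3LYP/def2-SVP serves as the estimate at B3LYP-D3(BJ)/def2-SVP, and eight of ten stay within 2.1 kcal/mol of that; a barrier by itself moves by 10.9 kcal/mol in the median, at least twice as far as a gap (0.9 kcal/mol); these numbers leave aside how near either level comes to the truth.

Here the gap moves by 0.0 kcal/mol, which is within the allowance of 2.1 kcal/mol; the order of the two holds, with the isopropoxy member the lower at B3LYP/def2-SVP as at B3LYP-D3(BJ)/def2-SVP.

How often such an estimate holds was counted on some computed cases of the class; for further cases it may hold less often.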